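`C1C[N+:7]([O-:5])=[CH:8]C1.CO/[CH:9]=[CH:2]/C`

Five atoms, O5, N7, C8, C9 and C2, make up the ring in which the bonds change at the saddle point of `C1C[N+:7]([O-:5])=[CH:8]C1.CO/[CH:9]=[CH:2]/C>>CO[C@H:9]1[C@@H:8]2CCC[N:7]2[O:5][C@@H:2]1C`. The step drawn here, read from left to right, is a 1,3-dipolar cycloaddition of a nitrone to an alkene.

The partner `[O-:5][N+:7]1=[CH:8]CCC1` is a five-membered ring in which N7 carries O5 and a double bond to C8; N7 bears a formal positive charge and O5 a formal negative one. In the partner `C/[CH:2]=[CH:9]/OC`, C9 carries the methoxy group and C2 the methyl group. Two bonds form: C8-C9 joins the ring carbon to the methoxy-bearing carbon, and O5-C2 joins the oxygen to the methyl-bearing carbon. C8-N7 drops to a single bond, and so does C9-C2. In the product, N7 and O5 carry no formal charge. The saddle point is endo, with methyl as the reference group.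

The saddle point and the minima on both sides were optimised at B3LYP-D3(BJ)/def2-SVP in gas phase. The levels B3LYP/6-31G(d) and M06-2X/6-311+G(d,p) are single points on those geometries. What does each of these two levels do to the barrier, and how high is the barrier at each level? How far does the energy of the reaction differ from level to level?

Here the level is B3LYP-D3(BJ)/def2-SVP in the gas phase, energies are told in electronic energy and a barrier is measured from the separated molecules, save where something else is named. Take the single point with B3LYP/6-31G(d) to begin with. From B3LYP-D3(BJ)/def2-SVP to B3LYP/6-31G(d)//B3LYP-D3(BJ)/def2-SVP the barrier, counted from the separated molecules, rises by 8.7 kcal/mol; both barriers are in electronic energy in the gas phase. The remaining level brings another functional and another basis set. From B3LYP-D3(BJ)/def2-SVP to M06-2X/6-311+G(d,p)//B3LYP-D3(BJ)/def2-SVP the barrier, counted from the separated molecules, rises by 3.7 kcal/mol; both barriers are in electronic energy in the gas phase. What are the barriers themselves? Keeping the structures of the saddle point and of the minima on both sides as B3LYP-D3(BJ)/def2-SVP gave them, the barrier in electronic energy above the separated molecules in the gas phase is 14.7 kcal/mol at B3LYP-D3(BJ)/def2-SVP, 23.4 kcal/mol at B3LYP/6-31G(d) and 18.4 kcal/mol at M06-2X/6-311+G(d,p).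

The other end of the step is the product `CO[C@@H]1[C@@H](C)ON2CCC[C@@H]12`, in which both new bonds are closed. How far does it lie from the reactants? The calculation gives a reaction energy that comes to -25.1 kcal/mol between the separate, relaxed molecules of the two sides, in electronic energy at B3LYP-D3(BJ)/def2-SVP in the gas phase. The single point on the same structures yields a reaction energy that comes to -20.1 kcal/mol between the separate, relaxed molecules of the two sides, in electronic energy at B3LYP/6-31G(d)//B3LYP-D3(BJ)/def2-SVP in the gas phase. The remaining level returns a reaction energy that comes to -30.5 kcal/mol between the separate, relaxed molecules of the two sides, in electronic energy at M06-2X/6-311+G(d,p)//B3LYP-D3(BJ)/def2-SVP in the gas phase.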